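Study note to self on this step: `COC(=O)C[N:3]=[N+:5]=[N-:9].O=C(C(F)(F)F)[CH:1]=[CH2:2]>>COC(=O)C[N:3]1[N:5]=[N:9][CH2:2][C@@H:1]1C(=O)C(F)(F)F`.

On seeing these structures the forecaster thought of the alkene as strongly electron-poor because of the trifluoroacetyl group. Before following that thought, I should get the structures straight.

As drawn, from left to right, this step is a 1,3-dipolar cycloaddition of an azide to an alkene.

Partner A is `COC(=O)C[N:3]=[N+:5]=[N-:9]`, which bears N3, N5 and N9, and partner B is `[CH2:2]=[CH:1]C(=O)C(F)(F)F`, which bears C1 and C2.

N3 carries the methylene that links it to the methyl ester. C1 carries the trifluoroacetyl group, and C2 is the terminal methylene of the alkene. The product is a five-membered ring running N3, N5, N9, C2, C1. Two new bonds form, N3-C1 and N9-C2. C1-C2 drops to a single bond, and N3-N5 drops to a single bond.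

Back to the forecaster. The forecaster reasoned that the filled orbital of partner A should interact with the empty orbital of partner B. It expected the largest coefficient of that empty orbital on C2. It also mistakenly expected the larger coefficient of the filled orbital on N9, whereas in an azide it lies on the substituted nitrogen, here N3. The forecaster concluded that N9-C2 should be the shorter of the two forming bonds at the transition state. It expected N3-C1 at the substituted carbon to be the longer one.

For the height of the climb, the forecaster judged that the trifluoromethyl ketone should bring the barrier down relative to an unactivated alkene. For the position of the transition state, the forecaster reasoned that the step should be substantially exothermic since two pi bonds would be traded for two sigma bonds and a ring would close. It concluded that the transition state should lie early with both forming bonds still long.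

Now the calculation, geometry to begin with. The reacting atoms form a ring of five atoms at the transition state. This is the s-trans path: the non-reacting carbonyl group on C1 has its oxygen on the side of its bond to C1 away from the double bond C1-C2. The saddle point has a single imaginary frequency of 411i cm-1. Along the path the bonds change in one stage.

Next, the two forming bonds, one at a time. At the methylene end the optimised structure has N9-C2 at 2.00 Å at the transition state. The forecast of 2.12 Å for N9-C2 came out 0.12 Å too long, which counts as a hit. At the ketone end the saddle point shows N3-C1 at 2.14 Å. The forecast of 2.40 Å for N3-C1 came out 0.26 Å too long. For scale, the closed ring has N3-C1 at 1.46 Å at the product end of the path and N9-C2 at 1.48 Å.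

Energy comes next, and I want the convention written down once: unless the sentence names something else, read every energy as electronic energy with zero-point energy at ωB97M-V/def2-TZVP on geometries from B3LYP-D3(BJ)/def2-SVP in the gas phase and every barrier as measured from the separated molecules. How high is the climb? Reaching the saddle point costs a 17.3 kcal/mol barrier at ωB97M-V/def2-TZVP//B3LYP-D3(BJ)/def2-SVP in the gas phase, in electronic energy with zero-point energy, above the separated molecules. The blind forecast of 17.0 kcal/mol for the barrier in electronic energy with zero-point energy above the separated molecules at ωB97M-V/def2-TZVP//B3LYP-D3(BJ)/def2-SVP in the gas phase came out 0.3 kcal/mol too low, which counts as a hit. The step as a whole comes with a reaction energy of -25.1 kcal/mol at ωB97M-V/def2-TZVP//B3LYP-D3(BJ)/def2-SVP in the gas phase, in electronic energy with zero-point energy, between the separate, relaxed molecules of the two sides.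

How far have the bonds come at the saddle point? A definition for later use: by bond order is meant the Wiberg bond order in the IAO basis, by charge the IAO charge, at B3LYP-D3(BJ)/def2-SVP. The two new bonds stand as follows: the bond order of N3-C1 at the transition state, 0.32, is smaller than that of N9-C2, 0.46. Among the bonds already present, the computed structure has a bond order of 1.43 for N3-N5 at the transition state, a bond order of 1.44 for C1-C2 and a bond order of 2.06 for N5-N9.

Turning to progress, N3-C1 has covered 33% of the way to its product bond order, and N9-C2 has covered 46% of the way to its product bond order. On average the two forming bonds stand at 39% of their change in bond order. The pair of forming bonds comes with a synchronicity of 0.84 at the transition state. In the motion across the saddle, N3-C1 makes up 38% of the stretching of the two forming bonds in the imaginary mode, and N9-C2 makes up 62% of the stretching of the two forming bonds in the imaginary mode. Between the two molecules, partner A has given up 0.03 e of charge at the transition state, and partner B has taken up 0.03 e of charge at the transition state.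

Last item, the position of the saddle point along the path. The blind forecast that the transition state would be early holds: the transition state is early.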